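As drawn, the diene `CC[C:7]1=[CH:6][CH:3]=[CH:1]C1` is a five-membered ring that carries an ethyl group on the terminus C7 and only hydrogen on the other terminus, C1. Its partner `O=C[C:9](F)=[CH2:8]` has a plain methylene end at C8, while C9 bears both a fluorine atom and an aldehyde group. The bonds C7-C8 and C1-C9 form, so a bicyclic product `CC[C@@:7]12[CH:6]=[CH:3][C@@H:1](C1)[C@@:9](F)(C=O)[CH2:8]2` arises in which C7 and C9 each end up without hydrogen. The reacting atoms make up a ring of six at the transition state, and the path considered is the exo one with the aldehyde carbonyl s-cis to the reacting double bond beside it.

From the structures alone, the forecaster reasoned that the aldehyde and the fluorine on C9 should make the alkene a willing partner. It reasoned that the ethyl group on C7 should help the diene somewhat. The forecaster thought that the two carbons left without hydrogen would push the barrier above that of the unsubstituted parent pair. For the reaction energy it expected a large release, since two sigma bonds would replace two pi bonds, and it thought that the substituted bicyclic frame would temper this release.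

A convention comes before any value: what follows is electronic energy at ωB97M-V/def2-TZVP on geometries from B3LYP-D3(BJ)/def2-SVP in the gas phase wherever nothing else is named, with each barrier counted from the separated molecules. In that convention the saddle point corresponds to a barrier of 11.4 kcal/mol in electronic energy above the separated molecules at ωB97M-V/def2-TZVP//B3LYP-D3(BJ)/def2-SVP in the gas phase. The blind forecast of 15.0 kcal/mol for the barrier in electronic energy above the separated molecules at ωB97M-V/def2-TZVP//B3LYP-D3(BJ)/def2-SVP in the gas phase lies 3.6 kcal/mol over the calculated value. On the energy of the product side, the blind forecast of -34.0 kcal/mol for the reaction energy in electronic energy between the separate, relaxed molecules of the two sides at ωB97M-V/def2-TZVP//B3LYP-D3(BJ)/def2-SVP in the gas phase lies 1.5 kcal/mol under the calculated value and counts as a hit.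

The same saddle point can be quoted in other kinds of energy. As a start, going from electronic energy to electronic energy with zero-point energy at B3LYP-D3(BJ)/def2-SVP in the gas phase raises the barrier, counted from the separated molecules, by 1.8 kcal/mol. For the thermal step, going from electronic energy to enthalpy at B3LYP-D3(BJ)/def2-SVP in the gas phase raises the barrier, counted from the separated molecules, by 1.1 kcal/mol. The free energy of activation is the difference in free energy between the transition state and the chosen starting point, thermal and entropic terms included. Here going from electronic energy to free energy (harmonic, 1 atm) at B3LYP-D3(BJ)/def2-SVP in the gas phase raises the barrier, counted from the separated molecules, by 15.4 kcal/mol. With the harmonic treatment kept and the standard state changed, the calculation yields a barrier of 24.9 kcal/mol in free energy (harmonic, 1 M) above the separated molecules at ωB97M-V/def2-TZVP//B3LYP-D3(BJ)/def2-SVP in the gas phase. With the other treatment of the low modes at the same standard state one finds a barrier of 25.1 kcal/mol in free energy (low modes after Grimme, 1 M) above the separated molecules at ωB97M-V/def2-TZVP//B3LYP-D3(BJ)/def2-SVP in the gas phase.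

The remaining choice is the starting point of the count. The two partners form a complex along the way to the saddle point, and taking it as the zero results in a barrier of 16.6 kcal/mol in electronic energy above the complex of the two partners at ωB97M-V/def2-TZVP//B3LYP-D3(BJ)/def2-SVP in the gas phase. The free-energy counterpart from that zero is a barrier of 20.5 kcal/mol in free energy (harmonic, 1 M) above the complex of the two partners at ωB97M-V/def2-TZVP//B3LYP-D3(BJ)/def2-SVP in the gas phase.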